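Bonds to make and break, by atom label, starting from the drawing: `C[C:6](=[CH2:4])[N-:8][N+:5]#[C:2]C1CCC1>>C[C:6]1=[N:8][N:5]=[C:2](C2CCC2)[CH2:4]1`. As drawn, from left to right, this step is a 1,5-electrocyclisation of an N-vinyl nitrile imine.

Exactly one bond has to be made, C2-C4, and no pair of bonded atoms comes apart. The rest is bookkeeping among the drawn multiple bonds: C6-C4 drops to a single bond, N8-C6 rises to a double bond, and C2-N5 goes from triple to double. Note to self: keep those three apart from the new bond when redrawing this.

On the left stands `[CH2:4]=[C:6](C)[N-:8][N+:5]#[C:2]C1CCC1`, one open-chain molecule with two formal charges, minus on N8 and plus on N5. The two chain ends are the atoms that meet. One end is C4, a methylene carbon with two hydrogens, the terminal carbon of the vinyl unit. The other end is C2, the nitrile imine carbon, which carries the cyclobutyl group. C6, the vinyl carbon joined to N8, carries the methyl group.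

On the right stands `C[C:6]1=[N:8][N:5]=[C:2](C2CCC2)[CH2:4]1`, again one molecule, now neutral and with no formal charges anywhere, built on a five-membered ring. In that product C4 is the one ring atom with hydrogens on it.

Energies, geometries and harmonic frequencies alike come from B3LYP-D3(BJ)/def2-SVP, gas phase; throughout this class one molecule becomes another; both reaction energies are differences between the reactant and the product, each at its lowest located minimum, product side less reactant side. This step's reaction energy: -39.6 kcal/mol in electronic energy, -38.3 kcal/mol with zero-point energy; the correction is +1.3 kcal/mol. With the count of molecules unchanged no vibration is won from free motion or lost to it; each vibration holds zero-point energy even at absolute zero, and the correction comes from how stiff the vibrations are on either side. Class aside, over 14,077 computed steps in which one molecule becomes another, none larger than 26 non-hydrogen atoms, the median of the corrections is 0.0 kcal/mol and four in five fall between -0.9 kcal/mol and +1.8 kcal/mol; for any such step of a class not counted here the electronic reaction energy stands as the estimate; margin 1.8 kcal/mol. The 133 steps counted for this class have their median correction at +1.5 kcal/mol, and four in five of the corrections lie between +1.2 kcal/mol and +1.7 kcal/mol; this step lies inside that range. On a further step of the class the estimate of the reaction energy with zero-point energy is its electronic reaction energy plus 1.5 kcal/mol, give or take 0.3 kcal/mol, as far as that range reaches from the median; it is the correction's spread that the margin measures: how accurate the reaction energy is at this level is another matter. On this step the coarser rule adds nothing: -39.6 kcal/mol against -38.3 kcal/mol computed, 1.3 kcal/mol apart, inside the coarser rule's margin of 1.8 kcal/mol. Worked with the class's median, -39.6 kcal/mol plus 1.5 kcal/mol comes to -38.1 kcal/mol, 0.2 kcal/mol from the computed -38.3 kcal/mol, inside the class's margin of 0.3 kcal/mol; on this step the class's rule is the closer of the two. B3LYP-D3(BJ)/def2-SVP puts this step's electronic reaction energy too high: on the same geometries ωB97M-V/def2-TZVP gives -50.0 kcal/mol.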